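Start with what sits around the reacting atoms. In `CCC(=O)C[N:8](C)C`, N8 carries two methyl groups and a methylene that leads straight to a ketone carbonyl, and that carbonyl carbon also bears an ethyl group. In `N#C[CH2:6][Br:1]`, C6 is a methylene carrying a cyano group and Br1. The reaction as drawn is `CCC(=O)C[N:8](C)C.N#C[CH2:6][Br:1]>>CCC(=O)C[N+:8](C)(C)[CH2:6]C#N.[Br-:1]`. As drawn, from left to right, this step is a Menshutkin reaction (an amine with an alkyl halide). N8-C6 forms and C6-Br1 breaks, so N8 ends up with four carbon neighbours and a positive charge, and Br1 leaves as bromide.

The forecaster reasoned that the two bond changes would share one transition state with no intermediate, so the path should run in one stage. The forecaster thought that the cyano group on C6 and the bromide leaving group should ease the reaction, and that the polar medium should help the separating charges. The forecaster expected the carbonyl group near N8 to lower the basicity of the nitrogen somewhat, and it expected the groups on N8 to get in the way a little. The forecaster judged that these factors would fix its estimate of the barrier above the complex of the two partners. The forecaster reasoned that C6-Br1 would loosen slightly ahead of N8-C6, since the carbon next to the cyano group should tolerate a stretched bond. The forecaster concluded that a step creating charge from neutral partners would have a late transition state.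

Now to the calculation. Throughout, the level is B3LYP-D3(BJ)/ma-def2-SVP (with p functions on hydrogen) in a conductor-like polarizable continuum model of acetonitrile and the energies are given in electronic energy, unless something else is named; a barrier is counted from the complex of the two partners; the geometries were optimised in that medium too. Here bond orders are Wiberg bond orders in the IAO basis and charges are IAO charges.

The two bonds to keep an eye on are N8-C6 and C6-Br1. 26% into the stretch of the path in which the bonds change, the electronic energy at B3LYP-D3(BJ)/ma-def2-SVP (with p functions on hydrogen) in a conductor-like polarizable continuum model of acetonitrile stands at 7.7 kcal/mol above the complex of the two partners; N8-C6 is 2.38 Å long (bond order 0.18), C6-Br1 is 2.29 Å long (0.67).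

Where does the transition state lie? The transition state comes at 42% of the stretch of the path in which the bonds change. How high is it? The climb comes to a barrier of 16.1 kcal/mol in electronic energy above the complex of the two partners at ωB97M-V/def2-TZVP//B3LYP-D3(BJ)/ma-def2-SVP (with p functions on hydrogen) in a conductor-like polarizable continuum model of acetonitrile. On the energies of the path itself, the figure is a barrier of 9.2 kcal/mol in electronic energy above the complex of the two partners at B3LYP-D3(BJ)/ma-def2-SVP (with p functions on hydrogen) in a conductor-like polarizable continuum model of acetonitrile. The blind forecast of 18.0 kcal/mol for the barrier in electronic energy above the complex of the two partners at B3LYP-D3(BJ)/ma-def2-SVP (with p functions on hydrogen) in a conductor-like polarizable continuum model of acetonitrile came out 8.8 kcal/mol too high. As to where the saddle point sits, the blind forecast that the transition state would be late does not hold: the two forming and breaking bonds have made 40% of their change in bond order at the transition state, on average: by that measure (under 40% early, over 60% late) it is central; where it lies on the way, in per cent of the stretch, is another measure.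

Where does each bond pass the middle of its change? N8-C6 reaches half of its change at 57% of the stretch of the path in which the bonds change, and C6-Br1 reaches half of its change at 43% of that stretch. On the sequence, the blind forecast that C6-Br1 would change before N8-C6 along the path has the numbers leaning in its favour: they put C6-Br1 ahead, though not by enough on every measure for a firm call. The forecast that the path would run in one stage holds: the path has a single stage.

Next, look again at N8-C6 and C6-Br1. 99% into the stretch of the path in which the bonds change, the electronic energy at B3LYP-D3(BJ)/ma-def2-SVP (with p functions on hydrogen) in a conductor-like polarizable continuum model of acetonitrile stands at 11.8 kcal/mol below the complex of the two partners; N8-C6 is 1.61 Å long (bond order 0.85), C6-Br1 is 2.93 Å long (0.05). The point at 99% of that stretch is not the path's end: its energy stands 8.5 kcal/mol above the minimum at the product end of the path. The step carries a -20.3 kcal/mol reaction energy in electronic energy between the minima at the two ends of the path at B3LYP-D3(BJ)/ma-def2-SVP (with p functions on hydrogen) in a conductor-like polarizable continuum model of acetonitrile.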